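Student: When people quote "the barrier" of a step like this one, which number do they mean, and can one saddle point carry several?

Tutor: Start with the bonds in `C[C:1]#[N+:4][CH-:9]/[C:3](C1OCCO1)=[N:6]/C>>C[c:1]1[n:4][cH:9][c:3](C2OCCO2)[n:6]1C`. The bond to be made is C1-N6, and no bond has to break. C1 is the carbon that carries a methyl group and is triply bonded to N4. N6 is the nitrogen that also bears a methyl group and is doubly bonded to C3. Around the new bond the drawing changes as well: C9-C3 rises to a double bond, C3-N6 drops to a single bond, and C1-N4 drops to a double bond. The chain C1, N4, C9, C3, N6 joins its two ends, so a ring closes. The product carries a new five-membered ring, and the oxygen-containing ring on C3 takes no part in the drawn changes.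

The step drawn here, read from left to right, is a ring closure of a C-imidoyl nitrile ylide to an imidazole.

Three questions are open. How high is the saddle point above the reactant? From which point is that height counted? How far does the number move when the same geometries are treated at other levels?

To answer them we need a convention. Unless something else is named, an energy here is an electronic energy at ωB97M-V/def2-TZVP on geometries from B3LYP-D3(BJ)/def2-SVP in the gas phase, and a barrier is counted from the reactant at its lowest located minimum. For this step the calculation arrives at a 0.7 kcal/mol barrier in electronic energy above the reactant at its lowest located minimum at ωB97M-V/def2-TZVP//B3LYP-D3(BJ)/def2-SVP in the gas phase.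

Now the starting point. The reactant is a single molecule, so the count involves one species throughout, with no partners to bring together. What about the minimum that the path itself reaches on the reactant side? The path traced back from the saddle point offers a starting point of its own, and counting from there yields a 0.7 kcal/mol barrier in electronic energy above the minimum at the reactant end of the path at ωB97M-V/def2-TZVP//B3LYP-D3(BJ)/def2-SVP in the gas phase.

Next, keep the geometries and change the level. What does each level give for the same saddle point? The barrier in electronic energy above the reactant at its lowest located minimum in the gas phase, always with the saddle point and the minima on both sides as optimised at B3LYP-D3(BJ)/def2-SVP, comes to 1.2 kcal/mol at B3LYP-D3(BJ)/def2-SVP, 1.5 kcal/mol at B3LYP-D3(BJ)/def2-TZVP, 1.1 kcal/mol at PBE0-D3(BJ)/def2-SVP, 1.1 kcal/mol at ωB97X-D/def2-SVP and 0.7 kcal/mol at ωB97M-V/def2-TZVP.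

Each shift can also be measured against the level that produced the geometries. Turning to the basis set, in electronic energy in the gas phase, the change from B3LYP-D3(BJ)/def2-SVP to B3LYP-D3(BJ)/def2-TZVP//B3LYP-D3(BJ)/def2-SVP moves the barrier, counted from the reactant at its lowest located minimum, by 0.3 kcal/mol, which counts as about the same. Turning to a second functional, in electronic energy in the gas phase, the change from B3LYP-D3(BJ)/def2-SVP to PBE0-D3(BJ)/def2-SVP//B3LYP-D3(BJ)/def2-SVP moves the barrier, counted from the reactant at its lowest located minimum, by 0.1 kcal/mol, which counts as about the same. For a third functional, in electronic energy in the gas phase, the change from B3LYP-D3(BJ)/def2-SVP to ωB97X-D/def2-SVP//B3LYP-D3(BJ)/def2-SVP moves the barrier, counted from the reactant at its lowest located minimum, by 0.1 kcal/mol, which counts as about the same.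

Where does the step lead? It ends at the imidazole `Cc1ncc(C2OCCO2)n1C`. The closure has a reaction energy in electronic energy between the minima at the two ends of the path at B3LYP-D3(BJ)/def2-SVP in the gas phase that comes to -63.9 kcal/mol. It also has a reaction energy in electronic energy between the minima at the two ends of the path at ωB97M-V/def2-TZVP//B3LYP-D3(BJ)/def2-SVP in the gas phase that comes to -70.6 kcal/mol.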